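In `CC(C)(C)/[CH:2]=[CH:7]/[CH2:1][B:6](F)F>>CC(C)(C)[C@H:2]([CH:7]=[CH2:1])[B:6](F)F`, B6-C2 forms, and B6-C1 breaks. As drawn, from left to right, this step is a 1,3-borotropic shift of an allylboron compound.

What does the reactant carry at the reacting atoms? It is a neutral chain of three carbons, with boron at one end and a tert-butyl group at the other. C1 is a methylene carbon bonded to B6 and C7. C7 bears one hydrogen. C2 bears one hydrogen and the tert-butyl group. The double bond between C7 and C2 is drawn trans, with C1 and the tert-butyl group on opposite sides of it. B6 bears two fluorine atoms, and C1 is its third substituent.

Which other bonds change? Boron leaves one end of the three-carbon chain and arrives at the other, and the double bond changes place with it. C1-C7 rises to a double bond. C7-C2 drops to a single bond. The two fluorine atoms stay on B6, the tert-butyl group stays on C2, and every hydrogen stays on its carbon.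

What is new in the product? It is an isomer of the reactant in which B6 is bonded to C2. C2 now bears four different groups, namely hydrogen, tert-butyl, the boron group and the vinyl group, and it is drawn as a stereocentre. C1 is now a terminal methylene end, double-bonded to C7.

Both barriers are electronic energies in the gas phase, counted from the reactant at its lowest located minimum, on geometries from B3LYP-D3(BJ)/def2-SVP. This step's barrier reads 30.1 kcal/mol at M06-2X/def2-TZVP and 31.5 kcal/mol at ωB97M-V/def2-TZVP, a move by +1.4 kcal/mol. Its class, 131 steps computed alike, has a median of +1.5 kcal/mol for that change, with eight of ten from +1.2 kcal/mol to +1.8 kcal/mol: this step lies inside that span. The barrier at M06-2X/def2-TZVP with the class's median added came within 0.3 kcal/mol of the barrier at ωB97M-V/def2-TZVP in eight of ten or more of these steps: allow for as much on a next step of the class. For this step the sum is 31.6 kcal/mol and the barrier at ωB97M-V/def2-TZVP 31.5 kcal/mol: 0.1 kcal/mol apart, within the allowance; taken as it is, the barrier at M06-2X/def2-TZVP misses that at ωB97M-V/def2-TZVP by 1.4 kcal/mol; this step is one of the 131 steps counted.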